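I start with what is drawn. The reactant is `C[C:5](C)=[N:1][NH:3][CH:4]=O`. C5 carries two methyl groups and a double bond to N1. N1 is joined to N3. N3 carries one hydrogen and the formyl carbon C4, which bears its own hydrogen and a double-bonded oxygen. The product is `[H]/[N:3]=[N:1]/[C:5](C)(C)[CH:4]=O`. There C4 sits on C5, and N3 keeps only its hydrogen and N1.

I go through the changes. C5-C4 forms. N3-C4 breaks. N3-N1 rises to a double bond. C5-N1 drops to a single bond. The formyl group moves from one end of a chain of three atoms to the other. C4, N3, N1 and C5 are the reacting atoms, so the transition state is a ring of four atoms.

What would one expect from the structures alone? The forecaster reasoned that the lone pair on N3 is shared with the carbonyl group, so that N3-C4 would have double-bond character to give up. It reasoned that C5 and C4 are both electrophilic carbons, so that the two should have no polarity match. It thought that the small ring should allow only poor overlap. The forecaster expected the payback from the new nitrogen-nitrogen double bond and the aldehyde to come only once C5-C4 is largely in place. The forecaster expected a high barrier for these reasons. The forecaster argued that the polarity mismatch would hold C4 back from C5 until the old bond is stretched. It therefore expected N3-C4 to change before C5-C4, and it expected a late transition state. The forecaster pictured no resting place on the way, so the path should run in one stage.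

Now I walk the path. I fix the conventions at the start: energies are given in electronic energy at B3LYP-D3(BJ)/def2-SVP in the gas phase, unless something else is named, and a barrier is counted from the minimum at the reactant end of the path. Also, bond orders are Wiberg bond orders in the IAO basis.

I look at C4 on the way up and ask how it stands toward its two partners. The calculation gives this much: at 26% of the stretch of the path in which the bonds change the electronic energy at B3LYP-D3(BJ)/def2-SVP in the gas phase is 48.0 kcal/mol above the minimum at the reactant end of the path, with C5-C4 at 2.17 Å (bond order 0.16), N3-C4 at 1.44 Å (1.03).

Next I want the top. How high is it? For the climb the calculation gives a barrier of 61.4 kcal/mol in electronic energy above the minimum at the reactant end of the path at B3LYP-D3(BJ)/def2-SVP in the gas phase. A second functional on the same geometry gives a barrier of 61.0 kcal/mol in electronic energy above the minimum at the reactant end of the path at ωB97M-V/def2-TZVP//B3LYP-D3(BJ)/def2-SVP in the gas phase. On the height, the blind forecast of 47.0 kcal/mol for the barrier in electronic energy above the minimum at the reactant end of the path at B3LYP-D3(BJ)/def2-SVP in the gas phase came out 14.4 kcal/mol too low.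

Where does the top lie? By the calculation, the transition state lies at 49% of the stretch of the path in which the bonds change. On the position, the blind forecast that the transition state would be late does not hold: judged by how far the bond changes have come, the transition state is central.

Then the two bonds at C4. By the calculation, C5-C4 reaches half of its change at 47% of the stretch of the path in which the bonds change, and N3-C4 reaches half of its change at 59% of that stretch. On the sequence, the blind forecast that N3-C4 would change before C5-C4 along the path has the numbers leaning against it: they put C5-C4 ahead, though not by enough on every measure for a firm call.

I go on to the product end and look at C4 again. There, at 100% of the stretch of the path in which the bonds change the electronic energy at B3LYP-D3(BJ)/def2-SVP in the gas phase is 30.9 kcal/mol above the minimum at the reactant end of the path, with C5-C4 at 1.58 Å (bond order 0.90), N3-C4 at 2.19 Å (0.10).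

One question remains, the shape of the whole path: the blind forecast that the path would run in one stage holds: the path has a single stage.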